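Start with what is drawn in `CC(C)C[C@H:9]([CH:4]=[CH2:5])[O:8][C:6](C)=[CH2:1]`. C9 carries an isobutyl group, the vinyl group made of C4 and C5, and the ether oxygen O8. On the other side of O8 stands C6, which bears a methyl group and the methylene end C1. The product `CC(C)C/[CH:9]=[CH:4]\[CH2:5][CH2:1][C:6](C)=[O:8]` is a methyl ketone with a cis alkene. To get there, C1-C5 forms and O8-C9 breaks. C6-O8 rises to a double bond, and C9-C4 rises to a double bond as well. C1-C6 drops to a single bond, and so does C4-C5. At the transition state the reacting atoms form a ring of six atoms in a boat shape.

The forecaster pictured a single cyclic passage of six electrons and expected that this would keep the climb within reach of a thermal reaction. It reasoned that the methyl group on C6 should ease bond making at C1. The forecaster thought the boat would suffer from eclipsing and from contact between its two ends, so it expected this route to cost more than a chair would. For the reaction energy, the forecaster argued that the new carbonyl double bond should outweigh the alkene double bond given up, since it judged the carbonyl the stronger of the two. It expected the cis alkene to take back a small part of that gain.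

Now the energies need a convention: the level is ωB97M-V/def2-TZVP//B3LYP-D3(BJ)/def2-SVP in the gas phase and the energies are given in electronic energy, unless something else is named; a barrier is counted from the reactant at its lowest located minimum. For this saddle point the calculation finds a 36.1 kcal/mol barrier in electronic energy above the reactant at its lowest located minimum at ωB97M-V/def2-TZVP//B3LYP-D3(BJ)/def2-SVP in the gas phase. On the height of the climb, the blind forecast of 32.0 kcal/mol for the barrier in electronic energy above the reactant at its lowest located minimum at ωB97M-V/def2-TZVP//B3LYP-D3(BJ)/def2-SVP in the gas phase came out 4.1 kcal/mol too low. The blind forecast of -17.0 kcal/mol for the reaction energy in electronic energy between the separate, relaxed molecules of the two sides at ωB97M-V/def2-TZVP//B3LYP-D3(BJ)/def2-SVP in the gas phase came out 1.9 kcal/mol too high, which counts as a hit.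

That barrier is one of several ways to quote the same saddle point. Adding the vibrations at rest, going from electronic energy to electronic energy with zero-point energy at B3LYP-D3(BJ)/def2-SVP in the gas phase lowers the barrier, counted from the reactant at its lowest located minimum, by 1.2 kcal/mol. The enthalpy of activation is the difference in heat content between saddle point and reactant, thermal energy of motion included. For this step, going from electronic energy to enthalpy at B3LYP-D3(BJ)/def2-SVP in the gas phase lowers the barrier, counted from the reactant at its lowest located minimum, by 1.6 kcal/mol. The next kind to quote is the free energy, and here the computed value is a 35.8 kcal/mol barrier in free energy (harmonic, 1 atm) above the reactant at its lowest located minimum at ωB97M-V/def2-TZVP//B3LYP-D3(BJ)/def2-SVP in the gas phase. With the soft vibrations handled the other way, going from electronic energy to free energy (low modes after Grimme, 1 atm) at B3LYP-D3(BJ)/def2-SVP in the gas phase moves the barrier, counted from the reactant at its lowest located minimum, by 0.7 kcal/mol, which counts as about the same. With the other standard state, the same saddle point has a 35.4 kcal/mol barrier in free energy (low modes after Grimme, 1 M) above the reactant at its lowest located minimum at ωB97M-V/def2-TZVP//B3LYP-D3(BJ)/def2-SVP in the gas phase.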